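Which bonds have to be made and broken in `N=[C:2]=[CH:6][N:3]=[C:1](N)N>>[H]/N=[C:2]1/[CH:6]=[N:3][C:1]1(N)N`, with C1-C2 to make and the double bonds C6-C2 and C1-N3 to give way to the double bond C6-N3, and how does the barrier of this step differ between two kinds of calculation, beside the other steps of its class?

In this step, as in every member of its class, a carbon-carbon bond forms, a carbon-nitrogen single bond becomes a double bond, a carbon-carbon double bond becomes a single bond and a carbon-nitrogen double bond becomes a single bond; the members are steps that start from one molecule, all from a public data set and recomputed here. For the class it counts which bonds change and which of them share an atom, nothing else in the molecule; no member has more than 10 non-hydrogen atoms.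

The reactant is an open chain. Its terminal nitrogen bears one hydrogen and is doubly bound to C2, and C2 is doubly bound to C6 as well, so two double bonds meet at C2. C6 bears one hydrogen and a single bond to N3. N3 carries no hydrogen and is doubly bound to C1, and C1 bears two amino groups. The four reacting atoms run C2, C6, N3, C1 along the chain, with C1 and C2 at the two ends of that run. C1-C2 forms. C6-C2 drops to a single bond, C6-N3 rises to a double bond, and C1-N3 drops to a single bond. The product is a four-membered ring of C1, C2, C6 and N3, in which C1 is a saturated ring carbon bearing both amino groups and C2 bears an exocyclic double bond to the terminal nitrogen.

Both barriers are electronic energies in the gas phase, counted from the minimum at the reactant end of the path, on geometries from B3LYP-D3(BJ)/def2-SVP. The barrier of this step: 42.4 kcal/mol at B3LYP/def2-SVP; 42.0 kcal/mol at B3LYP-D3(BJ)/def2-SVP; the move, -0.4 kcal/mol. Over 289 steps of the class, computed alike, that change has a median of -0.3 kcal/mol; its middle eight tenths run from -0.8 kcal/mol to +0.1 kcal/mol: this step lies inside that span. A small median move, -0.3 kcal/mol: the allowance is what to mind; for a next step computed alike expect the barrier at B3LYP-D3(BJ)/def2-SVP within 0.5 kcal/mol of its barrier at B3LYP/def2-SVP plus the class's median: in the class itself that held for eight of ten or more of the steps. With nothing added this step's barrier at B3LYP/def2-SVP lies 0.4 kcal/mol from the one at B3LYP-D3(BJ)/def2-SVP; the class's median brings it to 42.1 kcal/mol, which is 0.1 kcal/mol off: within the allowance. This step is itself among the 289 steps counted.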